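How high is the barrier on each of the four ways this aldehyde can add across this diene?

Let us start with what the drawings show. The diene is `COC/[CH:3]=[CH:8]/[CH:4]=[CH:9]/C` and the aldehyde is `c1coc([CH:1]=[O:5])n1`. C3, one end of the diene, carries a methoxymethyl group, and C9, the other end, carries a methyl group. C1 is the aldehyde carbon: it is doubly bonded to O5 and carries the oxazole ring, joined through the ring carbon that lies between nitrogen and oxygen.

Now the fork. Every path makes two new bonds, one from C1 and one from O5, and the two ends of the diene can take them in either way. Paths 4 and 3 join C3 to C1 and C9 to O5, as drawn in `COC/[CH:3]=[CH:8]/[CH:4]=[CH:9]/C.c1coc([CH:1]=[O:5])n1>>COC[C@H:3]1[CH:8]=[CH:4][C@@H:9](C)[O:5][C@@H:1]1c1ncco1`. Paths 1 and 2 join C9 to C1 and C3 to O5, as drawn in `COC/[CH:3]=[CH:8]/[CH:4]=[CH:9]/C.c1coc([CH:1]=[O:5])n1>>COC[C@H:3]1[CH:8]=[CH:4][C@@H:9](C)[C@@H:1](c2ncco2)[O:5]1`. In all four, C8-C4 rises to a double bond, while C3-C8, C4-C9 and C1-O5 each drop to a single bond. Paths 1 and 3 are endo, paths 2 and 4 are exo, and within each pair of the same connectivity the products as drawn differ only in the configuration at C1.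

What should one look for from the structures alone? The forecaster reasoned that the carbon-carbon bond would run ahead of the carbon-oxygen bond. It reasoned that the better nucleophilic end of the diene should bond to C1. The forecaster judged that a methyl group would donate electrons more cleanly than a methoxymethyl group. It argued that a donor on one end should enlarge the occupied-orbital coefficient at the opposite end. The forecaster reasoned that C3 would be the more nucleophilic end and that paths 3 and 4 would be favoured. The forecaster thought that the flat oxazole ring should gain contact with the diene carbons on the endo paths, and it expected that both endo barriers would lie below the exo ones. The forecaster expected that the barriers would rise from path 3 through path 1 and path 4 to path 2.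

For the energies that come next, unless the sentence names something else, read every energy as electronic energy at ωB97M-V/def2-TZVP on geometries from B3LYP-D3(BJ)/def2-SVP in the gas phase and every barrier as measured from the separated molecules. The blind forecast that the barriers would rise in the order path 3, path 1, path 4 and path 2 holds as far as the calculation tells them apart: in rising order of the barrier in electronic energy above the separated molecules at ωB97M-V/def2-TZVP//B3LYP-D3(BJ)/def2-SVP in the gas phase: path 3, 17.1 kcal/mol, and path 1, 17.3 kcal/mol, about the same; path 4, 19.2 kcal/mol; path 2, 20.6 kcal/mol.

Take the two endo paths, path 3 and path 1. The barrier in electronic energy above the separated molecules at ωB97M-V/def2-TZVP//B3LYP-D3(BJ)/def2-SVP in the gas phase of path 1 and that of path 3 lie 0.2 kcal/mol apart, which counts as about the same. Path 3 and path 1 lie too close to name a winner. The exo paths come next in the comparison. The barrier in electronic energy above the separated molecules at ωB97M-V/def2-TZVP//B3LYP-D3(BJ)/def2-SVP in the gas phase of path 4 lies 2.1 kcal/mol above that of path 3. The barrier in electronic energy above the separated molecules at ωB97M-V/def2-TZVP//B3LYP-D3(BJ)/def2-SVP in the gas phase of path 2 lies 3.5 kcal/mol above that of path 3.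

Now follow the bonds to the transition states, where the reacting atoms form a ring of six atoms on every path. How far have the two forming bonds come there? For that question, the bond orders are of Wiberg's kind, in the IAO basis, at B3LYP-D3(BJ)/def2-SVP. The transition state is central in all four paths.

Begin with path 4, which is exo and has C3-C1 and C9-O5 as its new bonds. There, C3-C1 stands at 45% of its change in bond order at the transition state of path 4, and C9-O5 stands at 40% of its change in bond order. Path 4 shows a synchronicity of 0.94 at the transition state of path 4.

Path 1 is endo, with C9-C1 and C3-O5 as its new bonds. Here, C9-C1 stands at 47% of its change in bond order at the transition state of path 1, and C3-O5 stands at 41% of its change in bond order. Path 1 shows a synchronicity of 0.93 at the transition state of path 1.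

Path 2 makes those same two bonds and is exo. C9-C1 and C3-O5 are about equally far along at the transition state of path 2, and the two forming bonds have made 43% of their change in bond order on average at the transition state of path 2. Path 2 shows a synchronicity of 1.00 at the transition state of path 2.

Path 3 returns to C3-C1 and C9-O5 and is endo. In this case, C3-C1 stands at 45% of its change in bond order at the transition state of path 3, and C9-O5 stands at 41% of its change in bond order. Path 3 shows a synchronicity of 0.95 at the transition state of path 3.

What do the four products come to in energy? In rising order of the reaction energy in electronic energy between the separate, relaxed molecules of the two sides at ωB97M-V/def2-TZVP//B3LYP-D3(BJ)/def2-SVP in the gas phase: path 4, -30.5 kcal/mol; path 3, -29.0 kcal/mol, and path 2, -28.6 kcal/mol, about the same; path 1, -25.5 kcal/mol.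

Does the reaction energy go along with the barrier here?

Among the four paths, in three of the four pairs that differ in both, the lower barrier in electronic energy above the separated molecules at ωB97M-V/def2-TZVP//B3LYP-D3(BJ)/def2-SVP in the gas phase goes with the higher reaction energy between the separate, relaxed molecules of the two sides, in the other one with the lower; in one further pair the barrier differs though the reaction energy does not.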